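`N#C[CH2:2][CH:5](O)[C-:4]=[NH2+:7]`

Two bonds carry the skeletal change: C2-C4 forms and C2-C5 breaks. Nothing beyond that is taken on trust until a number stands behind it.

The reactant is `N#C[CH2:2][CH:5](O)[C-:4]=[NH2+:7]`. In it C5 bears a hydroxyl group and is joined both to the methylene carbon C2, which holds the cyano group, and to C4. As drawn, C4 has a formal negative charge and a double bond to N7, which has a formal positive charge. The product is `N#C[CH2:2]/[C:4]([NH2:7])=[CH:5]/O`. Here the cyanomethyl group sits on C4, the charges are gone, C4-N7 drops to a single bond and C4-C5 rises to a double bond. So C2 leaves one carbon and lands on its neighbour, and the reacting atoms C2, C4 and C5 form a ring of three atoms at the transition state.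

What has to be known? How high is the barrier? Where on the path does the transition state lie? How far has each of the two bonds come at that place? And does the path pass through one stage or through several?

Before any such number can be read, two conventions are needed. On the bonds, by bond order is meant the Wiberg bond order in the IAO basis. On the energies, energies are given in electronic energy at B3LYP-D3(BJ)/def2-SVP in the gas phase, unless something else is named, and a barrier is counted from the minimum at the reactant end of the path.

Start at the reactant end and look at the two distances from C2, the one to C5 that it still holds and the one to C4 across the gap. In the calculation, 1% into the stretch of the path in which the bonds change, the electronic energy at B3LYP-D3(BJ)/def2-SVP in the gas phase stands at 16.6 kcal/mol above the minimum at the reactant end of the path; C2-C4 is 2.34 Å long (bond order 0.05), C2-C5 is 1.64 Å long (0.88).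

The next thing to ask is where the top of the path is. The computed answer is that the transition state lies at 44% of the stretch of the path in which the bonds change. What do the two distances from C2 look like there, and what is the energy? Looking at the same pair of bonds, 44% into the stretch of the path in which the bonds change, the electronic energy at B3LYP-D3(BJ)/def2-SVP in the gas phase stands at 36.0 kcal/mol above the minimum at the reactant end of the path; C2-C4 is 2.10 Å long (bond order 0.35), C2-C5 is 2.07 Å long (0.42). A sceptic then asks which of the two bonds has come further at this place, and here at the transition state, C2-C4 is less advanced than C2-C5. Each bond also has its own mark along the path: C2-C5 is half changed at 40% of the stretch of the path in which the bonds change, and C2-C4 is half changed at 54% of that stretch. As for the place of the saddle point in the whole change, judged by how far the bond changes have come, the transition state is central. On the number of stages, the path has a single stage.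

Now the height itself. The climb comes out as a barrier of 36.0 kcal/mol in electronic energy above the minimum at the reactant end of the path at B3LYP-D3(BJ)/def2-SVP in the gas phase. Does a second level of theory on the same geometry give another value? It yields a barrier of 39.8 kcal/mol in electronic energy above the minimum at the reactant end of the path at ωB97M-V/def2-TZVP//B3LYP-D3(BJ)/def2-SVP in the gas phase.

What remains is the far side of the top. There the thing to look at is how C2 stands to its new partner C4 and to the carbon C5 that it has left. At that place, 75% into the stretch of the path in which the bonds change, the electronic energy at B3LYP-D3(BJ)/def2-SVP in the gas phase stands at 18.6 kcal/mol above the minimum at the reactant end of the path; C2-C4 is 1.74 Å long (bond order 0.78), C2-C5 is 2.20 Å long (0.09).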